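Here is our molecule on the board: `[c:2]1(C)cccc([c:8]1[NH:5][C:3]([C:7]1=[CH:6]C(C)(NC1(C)C)C)=[O:4])C`. We begin at the methyl group on the aromatic ring and step along the ring to C8, which has that methyl-bearing carbon on one side and C2, with its own methyl group, on the other. From C8 we pass to N5, which holds H5, and on to C3, which holds O4 and C7. C7 belongs to a second ring: it is joined to C6 by a double bond, and the ring nitrogen sits between two carbons that each carry a pair of methyl groups. The bond we turn is C3-N5. No bond forms or breaks: this is a turn about the bond from carbon to nitrogen of an N-aryl amide. In the starting form C8 stands on the side of O4, and in the final form H5 does. The origin of energies and structures is OrbMol v2, a neural network potential.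

The forecaster, holding only the drawing and the motion, began from the partial double bond between C3 and N5, where the lone pair on N5 donates into the carbonyl, and took an ordinary secondary amide as the baseline. The methyl groups beside C8 were taken to hold the aryl ring almost perpendicular to the amide plane, leaving it a weak competitor for that lone pair, though it still withdrew electrons through its bonds. On the acyl side, the alkene C7-C6 was thought to make the carbonyl a slightly poorer acceptor, which weakened the amide resonance a little. The neighbouring ring carbon with its methyl groups seemed likely to crowd the amide, storing some strain that the saddle point would partly release. The starting form was judged the favoured one, which made the climb from it the larger of the two directions. At the saddle point N5 was pictured as pyramidal, with its lone pair lying roughly in the carbonyl plane and turned away from O4 on the lower route. The forecaster settled on a barrier a little under the ordinary amide figure and an axis stretched almost to a single bond.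

Now we turn to the calculation. Counting starts at the starting form, with gas-phase electronic energy. The rotation passes over a saddle point 14.8 kcal/mol above the start. The path was followed from one starting conformer. For the barrier the forecast stood at 16.5 kcal/mol, 1.7 kcal/mol too high. End minus start comes to 0.6 kcal/mol, and the two count as level. The potential imitates ωB97M-V/def2-TZVPD.

What does the axis do? C3-N5 passes from 1.37 Å through 1.44 Å at the top of the barrier to 1.37 Å. The forecast of 1.43 Å for the axis at the saddle point proved 0.01 Å too short. And the carbonyl? In the starting form C3-O4 is 1.22 Å, at the top of the barrier 1.21 Å, in the final form 1.22 Å. Where do the groups on N5 go? The torsion angle O4-C3-N5-C8 is about 5° in the starting form, -73° at the top of the barrier and about -175° in the final form. At the top of the barrier the torsion O4-C3-N5-H5 comes to 53°; it is about 165° in the starting form and about 5° in the final form. At the top of the barrier both groups on N5 lean toward O4, one on each face of the carbonyl plane. What shape does N5 take? In the starting form the sum of the three bond angles at N5 is 357°, at the top of the barrier about 340°, in the final form 360°. We look outward from the axis, to the aryl side first. C8-N5 turns as well on the way, and the tilt about C8-N5, counted from flat, is about 65° in the starting form, about 35° at the top of the barrier and about 70° in the final form. A turn about C3-C7 comes with the motion, and the twist about C3-C7 (zero when flat) moves from about 35° through about 5° at the top of the barrier to about 25°. Only one of the two ways over the top was calculated.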